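Start with the two separate molecules on the reaction scheme. One is `COC(=O)[N-:2][N+:3](C)=[CH2:9]`. Its N3 bears a methyl group, a positive charge and a double bond to the methylene carbon C9, and its N2 bears a negative charge and a methoxycarbonyl group. The other is `CN(C)C(=O)[C:8]#[CH:5]`. Its triple bond runs between C5, which carries the one hydrogen, and C8, which carries the dimethylamide group. The whole change as drawn is `COC(=O)[N-:2][N+:3](C)=[CH2:9].CN(C)C(=O)[C:8]#[CH:5]>>COC(=O)[N:2]1[N:3](C)[CH2:9][CH:5]=[C:8]1C(=O)N(C)C`. The step drawn here, read from left to right, is a 1,3-dipolar cycloaddition of an azomethine imine to an alkyne.

Reading the drawing, two bonds form: C9-C5 joins the methylene carbon to the alkyne carbon bearing the hydrogen, and N2-C8 joins the negatively charged nitrogen to the alkyne carbon bearing the amide. C9-N3 drops to a single bond. C5-C8 is drawn as a double bond on the product side. The product holds a five-membered ring with two neighbouring nitrogens in it, and the ester group and the dimethylamide group both stay attached to that ring. As someone who wants to make this ring, I have plain things to ask of the calculation: where the top of the climb lies, how high it is, and how the two new bonds share the work.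

The level here is B3LYP-D3(BJ)/def2-SVP in the gas phase and the kind of energy electronic energy, save where another is named; a barrier is measured from the complex of the two partners. The bond orders are of Wiberg's kind, in the IAO basis and the charges are IAO charges.

The atoms to watch are C9 and C5 on one side, N2 and C8 on the other. In the calculation, at 3% of the stretch of the path in which the bonds change the electronic energy at B3LYP-D3(BJ)/def2-SVP in the gas phase is 4.6 kcal/mol above the complex of the two partners, with C9-C5 at 2.57 Å (bond order 0.09), N2-C8 at 2.77 Å (0.04).

Where does the transition state lie? The transition state is reached at 27% of the stretch of the path in which the bonds change. Is that point early or late? Early or late is judged here by the bond orders: on average the two forming bonds have come 26% of their way at the transition state (early under 40%, late over 60%), which makes it early; the place on the way, in per cent of the stretch, is a second measure.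

How high is the top? The calculation puts the climb at a barrier of 9.7 kcal/mol above the complex of the two partners, in electronic energy at B3LYP-D3(BJ)/def2-SVP in the gas phase. Repeating the energy at a second level gives a barrier of 13.3 kcal/mol above the complex of the two partners, in electronic energy at ωB97M-V/def2-TZVP//B3LYP-D3(BJ)/def2-SVP in the gas phase.

Do the two new bonds change together, or one after the other? Along the path C9-C5 changes before N2-C8. Which of them has come further at the transition state? C9-C5 is further along than N2-C8 at the transition state. At what place in the stretch is each one half changed? C9-C5 is half changed at 33% of the stretch of the path in which the bonds change, and N2-C8 is half changed at 63% of that stretch. Along the path the bonds change in one stage.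

Now look again at C9-C5 and N2-C8. Then, at 97% of the stretch of the path in which the bonds change the electronic energy at B3LYP-D3(BJ)/def2-SVP in the gas phase is 38.0 kcal/mol below the complex of the two partners, with C9-C5 at 1.53 Å (bond order 1.00), N2-C8 at 1.49 Å (0.95).

From the point at 97% of that stretch the energy has 14.3 kcal/mol yet to fall to the minimum at the product end of the path. The path as a whole has a reaction energy between the minima at the two ends of the path, in electronic energy at B3LYP-D3(BJ)/def2-SVP in the gas phase that comes to -52.3 kcal/mol.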